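`C[N:4]1[CH2:1][C@@:8](C)(c2cccc([N+](=O)[O-])c2)[C:7]1=O`

Take the two bonds C8-C7 and C1-N4 in the drawing, `C[N:4]1[CH2:1][C@@:8](C)(c2cccc([N+](=O)[O-])c2)[C:7]1=O>>C[N:4]=[C:7]=O.C[C:8](c1cccc([N+](=O)[O-])c1)=[CH2:1]`: both have to break, and you can read that straight off the labels.

As drawn, from left to right, this step is a [2+2] cycloreversion of a beta-lactam to an alkene and an isocyanate.

What else changes? In the products, C8-C1 rises to a double bond and N4-C7 rises to a double bond. Now count the ring in the drawn reactant: it has four atoms, N4, C1, C8 and C7. What sits on them? N4 carries a methyl group, and it keeps that group in the isocyanate. C1 is a methylene carbon, and it ends as the methylene end of the alkene. C8 carries a methyl group and a nitrophenyl ring. C7 is the carbonyl carbon, and it keeps its oxygen.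

That leaves you with several open questions. Is there an intermediate on this path? How far have the breaking bonds stretched at the transition state? How much bonding is left in them there? Where does that point lie between reactant and products? And how high is it?

Take the path itself. The path runs in one stage.

Now turn to the distances. The optimised reactant has C8-C7 at 1.57 Å at the reactant end of the path and C1-N4 at 1.46 Å. How far have they stretched? The saddle point shows 1.99 Å for C8-C7 and 2.13 Å for C1-N4 at the transition state.

What do those distances mean for the bonding? The bond orders are of Wiberg's kind, in the IAO basis and the charges are IAO charges. The breaking bonds carry a C8-C7 bond order of 0.36 at the transition state and a C1-N4 bond order of 0.30. Put the two side by side: the bond order of C1-N4 at the transition state, 0.30, is smaller than that of C8-C7, 0.36. The remaining ring bonds carry a C8-C1 bond order of 1.32 at the transition state and an N4-C7 bond order of 1.54.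

How far along is each breaking bond, then? C8-C7 stands at 58% of its change in bond order, and C1-N4 stands at 70% of its change in bond order. The two breaking bonds have made 64% of their change in bond order on average. For the step as a whole, the calculation has a synchronicity of 0.91 at the transition state.

You can also ask what nitrogen does with the electrons of the bond it gives up. Does N4 take on charge? The calculation places -0.19 e on N4 at the reactant end of the path and -0.39 e on N4 at the transition state.

Where, then, does this saddle point lie between reactant and products? The transition state is late.

That brings you to the energies. What follows is electronic energy at B3LYP-D3(BJ)/def2-SVP in the gas phase, with each barrier counted from the minimum at the reactant end of the path, wherever nothing else is named. How high is the climb? It comes out as a 55.0 kcal/mol barrier above the minimum at the reactant end of the path, in electronic energy at B3LYP-D3(BJ)/def2-SVP in the gas phase. And where does the step end? The calculation closes it with a reaction energy that comes to 6.8 kcal/mol between the minima at the two ends of the path, in electronic energy at B3LYP-D3(BJ)/def2-SVP in the gas phase.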